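Two bonds have to be made in `C[N+:2](=[CH2:4])[N-:7]C(=O)C(F)(F)F.CC(=O)O[CH:5]=[CH2:6]>>CC(=O)O[C@@H:5]1[CH2:4][N:2](C)[N:7](C(=O)C(F)(F)F)[CH2:6]1`: C4-C5 and N7-C6. As drawn, from left to right, this step is a 1,3-dipolar cycloaddition of an azomethine imine to an alkene. The dipole is a chain of three atoms, C4, N2 and N7. C4 is a methylene end, joined by a double bond to N2. N2 carries the formal positive charge and a methyl group. N7 carries the formal negative charge and a trifluoroacetyl group, whose carbonyl carbon is bonded directly to N7. The alkene partner is vinyl acetate, with its double bond between C5 and C6. C5 bears one hydrogen and the single-bonded oxygen of the acetoxy group, and C6 is a terminal methylene. The drawing pairs the ends of the two molecules in one orientation: the methylene end C4 of the dipole bonds to the oxygen-bearing C5, and the anionic N7 bonds to the methylene end C6. In the same step, C4-N2 drops to a single bond and C5-C6 drops to a single bond. The transition state of this step has the endo shape, with the acetoxy group as the reference group. New in the product is a neutral five-membered ring with two adjacent nitrogens, in which C5 is a stereocentre bearing the acetoxy group, N2 keeps its methyl group as an amine nitrogen, and N7 is an amide nitrogen. Barriers from the separated molecules, in electronic energy, in the gas phase, on geometries optimised at B3LYP-D3(BJ)/def2-SVP. This step's barrier reads 14.4 kcal/mol at B3LYP/def2-SVP and 4.9 kcal/mol at B3LYP-D3(BJ)/def2-SVP, a move by -9.5 kcal/mol. In its class 339 steps are computed alike, median move -9.6 kcal/mol; eight of ten of those steps lie between -10.8 kcal/mol and -8.3 kcal/mol: this step lies inside that span. On a next step computed alike the B3LYP/def2-SVP barrier and the class's median together estimate the barrier that B3LYP-D3(BJ)/def2-SVP would give, allowance 1.3 kcal/mol: among the steps counted the allowance covered eight of ten or more. By themselves this step's two barriers differ by 9.5 kcal/mol; the sum with the median, 4.8 kcal/mol, is 0.1 kcal/mol off, within the allowance. The 339 steps counted include this step.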